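In `C/[N+:5]([CH2-:1])=[CH:4]\C#N.C[C:7]#[C:2]C#N>>C[N:5]1[CH2:1][C:7](C)=[C:2](C#N)[C@H:4]1C#N` the bonds to be made are C4-C2 and C1-C7, and no bond breaks as drawn. C2-C7, drawn triple in the alkyne, drops to a double bond in the product. On the left stands an azomethine ylide. N5 lies between C1 and C4, carries a methyl group and bears a formal plus charge. C1 is a methylene end with a formal minus charge. C4 carries one hydrogen and a cyano group, and N5 is drawn with a double bond to it. The second partner is an alkyne whose two triple-bonded carbons differ: C7 bears a methyl group and C2 bears a cyano group.

Reading the labels across the arrow, C1 joins C7 and C4 joins C2. The methylene end therefore meets the methyl-bearing alkyne carbon, and the two cyano-bearing carbons become neighbours. Walking round the product from N5, one passes C1, C7, C2 and C4 and arrives back at N5, so the ring has five members. The three-atom unit of the ylide supplies C1, N5 and C4, and the alkyne supplies C2 and C7. The double bond of the ring lies between C2 and C7, with the methyl group still on C7 and the cyano group still on C2. N5 ends with three single bonds, to its methyl group, to C1 and to C4, and it bears no formal charge. C1 is now a ring methylene carrying its two hydrogens. C4 has become a saturated carbon bearing hydrogen, a cyano group, N5 and C2, and the product is drawn with one defined configuration at this centre. Neither cyano group and neither methyl group has a bond among those that change.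

Energies are electronic, at B3LYP-D3(BJ)/def2-SVP; the barrier is counted from the complex of the two partners; each number in a solvent rests on single points at the gas-phase geometries and is set against the gas phase; 0.5 kcal/mol or less counts as about the same. The calculation gives a barrier of 3.8 kcal/mol in the gas phase. With the conductor-like model, acetonitrile raises the barrier by 0.2 kcal/mol; toluene raises it by 0.1 kcal/mol: both count as about the same as in the gas phase. With SMD, acetonitrile raises the barrier by 0.3 kcal/mol; toluene raises it by 0.3 kcal/mol: both count as about the same as in the gas phase. The conductor-like model and SMD lie within 0.5 kcal/mol of each other in the barrier, for each solvent. Charges are IAO charges. The labelled atoms are C1, N5 and C4 of the ylide as drawn and C2 and C7 of the alkyne as drawn; at them C4-C2 and C1-C7 form, and C2-C7 drops to a double bond. At the transition state the labelled atoms bear 0.18 e less charge, signs aside, than at the reactant end of the path. Take 100 steps computed alike whose labelled atoms bear over 0.10 e less charge, signs aside, at the transition state: acetonitrile in the conductor-like model lowers the barrier in 31 of them, leaves it about the same in 36 and raises it in 33; this step is among the 36 with about the same barrier; in SMD acetonitrile leaves this step's barrier about the same.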